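I start with the drawing. `COC[C:2]1=[CH:6][C:4](=O)[C@H:3]1[Si](C)(C)C` has a four-membered ring. Its ring atoms are C2, C6, C4 and C3. C4 carries the carbonyl oxygen, C3 carries the trimethylsilyl group, and C2 carries the group that varies. C2 is double-bonded to C6 and single-bonded to C3. The other member, `CC[C:2]1=[CH:6][C:4](=O)[C@H:3]1[Si](C)(C)C`, has ethyl on C2 in place of methoxymethyl.

Now the step. C4-C3 breaks and the ring opens to the ketene `COC/[C:2]([CH:6]=[C:4]=O)=[CH:3]/[Si](C)(C)C`. C4-C6 rises to a double bond, C2-C3 rises to a double bond, and C6-C2 drops to a single bond. I place the change: it stands on C2, and C2 is bonded to C3, one end of the breaking bond.

The forecaster reasoned that methoxymethyl would pull density by induction, compared with ethyl. It expected some negative character to gather at C3 as the ring opens. A withdrawing group on C2 should stabilize that charge a little, relayed through a saturated carbon. The forecaster guessed both the direction and the size of the gap: the methoxymethyl member would have the lower barrier.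

Now the energies: unless something else is named, an energy here is an electronic energy at ωB97M-V/def2-TZVP on geometries from B3LYP-D3(BJ)/def2-SVP in the gas phase, and a barrier is counted from the reactant at its lowest located minimum. As to direction, the blind forecast that the methoxymethyl member would have the lower barrier holds: the barrier in electronic energy above the reactant at its lowest located minimum at ωB97M-V/def2-TZVP//B3LYP-D3(BJ)/def2-SVP in the gas phase for the ethyl member, 24.8 kcal/mol, is higher than that for the methoxymethyl member, 23.2 kcal/mol. The gap itself: the blind forecast of 1.5 kcal/mol for the gap by which the methoxymethyl member would lie below the other, both barriers taken in electronic energy above the reactant at its lowest located minimum at ωB97M-V/def2-TZVP//B3LYP-D3(BJ)/def2-SVP in the gas phase, came out 0.1 kcal/mol too small, which counts as a hit. Member to member, the barrier in electronic energy above the reactant at its lowest located minimum at ωB97M-V/def2-TZVP//B3LYP-D3(BJ)/def2-SVP in the gas phase of the ethyl member lies 1.6 kcal/mol above that of the methoxymethyl member.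

I go to the two transition states. The bond orders are of Wiberg's kind, in the IAO basis, at B3LYP-D3(BJ)/def2-SVP. The bond I ask about is the breaking one, C4-C3, at the atom next to the varied group. C4-C3 at the transition state of the methoxymethyl member, 2.14 Å, and that bond at the transition state of the ethyl member, 2.17 Å, are about the same.

Where does each saddle point stand on the path? The transition state of the methoxymethyl member is central, and the transition state of the ethyl member is late.

Where does the step end? The reaction energy in electronic energy between the separate, relaxed molecules of the two sides at ωB97M-V/def2-TZVP//B3LYP-D3(BJ)/def2-SVP in the gas phase for the methoxymethyl member, -2.5 kcal/mol, is lower than that for the ethyl member, 2.1 kcal/mol.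

One more look at the two barriers. The barrier in electronic energy above the reactant at its lowest located minimum at B3LYP-D3(BJ)/def2-SVP in the gas phase for the methoxymethyl member, 21.7 kcal/mol, and that for the ethyl member, 22.5 kcal/mol, are about the same.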